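I start with the drawing and nothing else. The step reads `C/[N:1]=[CH:7]/[CH:3]=[C:2](/c1cccc(C#N)c1)[CH3:8]>>C[NH:1]/[CH:7]=[CH:3]\[C:2](c1cccc(C#N)c1)=[CH2:8]`. I go through the left side atom by atom. N1 carries a methyl group and a double bond to C7. C7 carries one hydrogen and joins C3. C3 is double-bonded to C2. C2 carries a benzene ring with a cyano group on it, and it also carries C8, a methyl carbon. H8 sits on C8.

Now I go to the right side. The former H8 sits on N1, and C8 has become a methylene end on C2. I name the changes. H8-N1 forms. H8-C8 breaks. C8-C2 rises to a double bond. C2-C3 drops to a single bond. C3-C7 rises to a double bond. C7-N1 drops to a single bond. The benzene ring and its cyano group stay as drawn on both sides, and so does the methyl group on N1.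

As drawn, from left to right, this step is a [1,5] sigmatropic shift of hydrogen from a methyl group, cis to the imine carbon and facing the lone pair of nitrogen, to the nitrogen of a 1-azadiene, giving a dienamine.

That settles what moves. Three questions stay open for me. How high is the saddle point? What does that same saddle point give at other levels? Where does the step end?

I need a convention before I quote any energy: what follows is electronic energy at ωB97M-V/def2-TZVP on geometries from B3LYP-D3(BJ)/def2-SVP in the gas phase, with each barrier counted from the reactant at its lowest located minimum, wherever nothing else is named. On that footing, the calculation finds a 29.2 kcal/mol barrier at ωB97M-V/def2-TZVP//B3LYP-D3(BJ)/def2-SVP in the gas phase, in electronic energy, above the reactant at its lowest located minimum.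

I keep the structures and change only the level. One set of structures, the saddle point and the minima on both sides as optimised at B3LYP-D3(BJ)/def2-SVP, gives a barrier in electronic energy above the reactant at its lowest located minimum in the gas phase of 25.1 kcal/mol at B3LYP-D3(BJ)/def2-SVP, 29.8 kcal/mol at B3LYP/6-31G(d), 30.2 kcal/mol at M06-2X/6-31G(d), 28.8 kcal/mol at ωB97X-D/def2-TZVP and 29.2 kcal/mol at ωB97M-V/def2-TZVP.

I now take the levels one at a time, each against the level that produced the geometries. In electronic energy in the gas phase, the change from B3LYP-D3(BJ)/def2-SVP to B3LYP/6-31G(d)//B3LYP-D3(BJ)/def2-SVP raises the barrier, counted from the reactant at its lowest located minimum, by 4.7 kcal/mol. I move on to the next one. In electronic energy in the gas phase, the change from B3LYP-D3(BJ)/def2-SVP to M06-2X/6-31G(d)//B3LYP-D3(BJ)/def2-SVP raises the barrier, counted from the reactant at its lowest located minimum, by 5.1 kcal/mol. One remains. In electronic energy in the gas phase, the change from B3LYP-D3(BJ)/def2-SVP to ωB97X-D/def2-TZVP//B3LYP-D3(BJ)/def2-SVP raises the barrier, counted from the reactant at its lowest located minimum, by 3.7 kcal/mol.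

That leaves the dienamine at the end of the path. The step has a 2.0 kcal/mol reaction energy at B3LYP-D3(BJ)/def2-SVP in the gas phase, in electronic energy, between the minima at the two ends of the path. It also has a 1.7 kcal/mol reaction energy at ωB97M-V/def2-TZVP//B3LYP-D3(BJ)/def2-SVP in the gas phase, in electronic energy, between the minima at the two ends of the path.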